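Three bonds are in question in `COc1ccc([C:7]#[CH:5])cc1.C1CO[BH:3]O1>>COc1ccc([C:7](=[CH2:5])[B:3]2OCCO2)cc1`: C7-B3 and C5-H3 have to form, and B3-H3 has to break. As drawn, from left to right, this step is a hydroboration of an alkyne by a free monomeric borane, boron and hydrogen adding to one side over four centres.

Trust only what the drawing shows. The alkyne `[CH:5]#[C:7]c1ccc(OC)cc1` ends in a triple bond; C7 is its inner carbon and carries the aromatic ring with the methoxy group, and C5 is its outer carbon and carries a hydrogen of its own. The borane partner `[BH:3]1OCCO1` is a five-membered ring of boron, two oxygen atoms and two carbon atoms. B3 stands between the two oxygens and holds H3. In the drawn product `[CH2:5]=[C:7]([B:3]1OCCO1)c1ccc(OC)cc1`, B3 is bonded to C7, the former H3 is bonded to C5, and C5 is a methylene end.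

The drawing stops there: distances and energies have to come from the calculation. Its terms come first: energies are given in electronic energy at B3LYP-D3(BJ)/def2-SVP in the gas phase and a barrier is counted from the complex of the two partners, unless something else is named. Also, the bond orders are of Wiberg's kind, in the IAO basis.

How far apart are C7 and B3 on the way up, how far is H3 from C5, and does B3 still hold H3? 25% of the way along the stretch of the path in which the bonds change, the electronic energy at B3LYP-D3(BJ)/def2-SVP in the gas phase lies 28.1 kcal/mol above the complex of the two partners; C7-B3 measures 2.17 Å (bond order 0.22), C5-H3 measures 2.17 Å (0.01), B3-H3 measures 1.22 Å (0.88).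

Now the saddle itself: where along the stretch does the transition state lie? The transition state lies at 53% of the stretch of the path in which the bonds change. What do C7-B3, C5-H3 and B3-H3 show at that very spot? 53% of the way along the stretch of the path in which the bonds change, the electronic energy at B3LYP-D3(BJ)/def2-SVP in the gas phase lies 37.3 kcal/mol above the complex of the two partners; C7-B3 measures 1.77 Å (bond order 0.51), C5-H3 measures 1.67 Å (0.18), B3-H3 measures 1.27 Å (0.64).

How high is that spot, and does a second level give the same height? The calculation gives a 37.3 kcal/mol barrier at B3LYP-D3(BJ)/def2-SVP in the gas phase, in electronic energy, above the complex of the two partners. Right beside it stands a 39.3 kcal/mol barrier at ωB97M-V/def2-TZVP//B3LYP-D3(BJ)/def2-SVP in the gas phase, in electronic energy, above the complex of the two partners.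

Do the bond orders make this transition state early or late? Early or late is judged here by the bond orders: on average the three forming and breaking bonds have come 35% of their way at the transition state (early under 40%, late over 60%), which makes it early; the place on the way, in per cent of the stretch, is a second measure. And of the two bonds that form, C7-B3 and C5-H3, which has come further there? At the transition state, C7-B3 is further along than C5-H3. The path runs in one stage.

Is B3-H3 really going, and has H3 truly arrived at C5 once the top is passed? 75% of the way along the stretch of the path in which the bonds change, the electronic energy at B3LYP-D3(BJ)/def2-SVP in the gas phase lies 17.5 kcal/mol above the complex of the two partners; C7-B3 measures 1.56 Å (bond order 0.80), C5-H3 measures 1.17 Å (0.71), B3-H3 measures 1.55 Å (0.20). From the point at 75% of that stretch the energy has 60.5 kcal/mol yet to fall to the minimum at the product end of the path. Computed overall, the step has a -43.0 kcal/mol reaction energy at B3LYP-D3(BJ)/def2-SVP in the gas phase, in electronic energy, between the minima at the two ends of the path.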